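I read the drawing before anything else: `CC(=O)[CH:8]=[N+:7]=[N-:3].C1CC1[C:4]#[CH:5]>>CC(=O)[C@@H:8]1[N:7]=[N:3][C:4](C2CC2)=[CH:5]1`. C8 carries one hydrogen and a carbonyl group, and the carbonyl carbon also bears a methyl group. C8 is joined to N7, and N7 is joined to N3. N7 holds the formal positive charge and N3 the formal negative one. On the other partner, C5 is the end of the triple bond and carries a hydrogen. C4 is the inner end and carries a cyclopropyl ring. Two bonds must form: C8-C5 and N3-C4. C8-N7 drops to a single bond, and C4-C5 drops to a double bond. The product holds a new ring of five atoms. C8, N7, N3, C4 and C5 are its members.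

The step drawn here, read from left to right, is a 1,3-dipolar cycloaddition of a diazo compound to an alkyne.

At the transition state the reacting atoms form a ring of five atoms, and the carbonyl group on C8 is s-trans. That is one saddle point, and it can carry several numbers. How high is the barrier? Which kind of energy am I quoting? What does each new kind do to the number? What does a new level do on the same geometries? I take these one at a time.

I fix my starting point now. Unless something else is named, barriers are counted from the separated molecules and given in electronic energy, in the gas phase, at ωB97M-V/def2-TZVP//B3LYP-D3(BJ)/def2-SVP. The calculation finds an 18.2 kcal/mol barrier in electronic energy above the separated molecules at ωB97M-V/def2-TZVP//B3LYP-D3(BJ)/def2-SVP in the gas phase.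

Zero-point energy is my next stop. Here I have a 19.2 kcal/mol barrier in electronic energy with zero-point energy above the separated molecules at ωB97M-V/def2-TZVP//B3LYP-D3(BJ)/def2-SVP in the gas phase.

One stop on, I write down an 18.8 kcal/mol barrier in enthalpy above the separated molecules at ωB97M-V/def2-TZVP//B3LYP-D3(BJ)/def2-SVP in the gas phase.

Now I move to free energy. The saddle point stands at a 30.6 kcal/mol barrier in free energy (harmonic, 1 atm) above the separated molecules at ωB97M-V/def2-TZVP//B3LYP-D3(BJ)/def2-SVP in the gas phase.

The low modes are the next thing to settle. The treatment after Grimme places each vibration's entropy between that of a harmonic oscillator and that of a free rotor, closer to the rotor the softer the vibration, and it keeps zero-point energy and enthalpy harmonic. With it I reach a 31.8 kcal/mol barrier in free energy (low modes after Grimme, 1 atm) above the separated molecules at ωB97M-V/def2-TZVP//B3LYP-D3(BJ)/def2-SVP in the gas phase.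

The standard state is the last choice of this kind. The harmonic treatment gives a 28.7 kcal/mol barrier in free energy (harmonic, 1 M) above the separated molecules at ωB97M-V/def2-TZVP//B3LYP-D3(BJ)/def2-SVP in the gas phase. The Grimme treatment gives a 29.9 kcal/mol barrier in free energy (low modes after Grimme, 1 M) above the separated molecules at ωB97M-V/def2-TZVP//B3LYP-D3(BJ)/def2-SVP in the gas phase.

I turn to the level and leave the structures alone. With the saddle point and the minima on both sides kept as optimised at B3LYP-D3(BJ)/def2-SVP, the barrier in electronic energy above the separated molecules in the gas phase comes to 14.8 kcal/mol at B3LYP-D3(BJ)/def2-SVP, 20.2 kcal/mol at M06-2X/def2-TZVP, 18.8 kcal/mol at ωB97X-D/6-311+G(d,p), 20.6 kcal/mol at ωB97X-D/def2-TZVP and 18.2 kcal/mol at ωB97M-V/def2-TZVP.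

I set three of these against the level of the geometries, one by one. To begin with, going from B3LYP-D3(BJ)/def2-SVP to M06-2X/def2-TZVP//B3LYP-D3(BJ)/def2-SVP, in electronic energy in the gas phase, raises the barrier, counted from the separated molecules, by 5.4 kcal/mol. Next, going from B3LYP-D3(BJ)/def2-SVP to ωB97X-D/6-311+G(d,p)//B3LYP-D3(BJ)/def2-SVP, in electronic energy in the gas phase, raises the barrier, counted from the separated molecules, by 4.0 kcal/mol. Then, going from B3LYP-D3(BJ)/def2-SVP to ωB97X-D/def2-TZVP//B3LYP-D3(BJ)/def2-SVP, in electronic energy in the gas phase, raises the barrier, counted from the separated molecules, by 5.8 kcal/mol.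

Where does the step lead? The step has a reaction energy that comes to -40.9 kcal/mol in electronic energy between the minima at the two ends of the path at B3LYP-D3(BJ)/def2-SVP in the gas phase. It also has a reaction energy that comes to -45.0 kcal/mol in electronic energy between the minima at the two ends of the path at ωB97M-V/def2-TZVP//B3LYP-D3(BJ)/def2-SVP in the gas phase.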